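What has to happen to the bonds in `CN(C)[C:6](=[CH2:9])[O:5][CH2:2]/[CH:1]=[CH:4]/Br>>CN(C)[C:6]([CH2:9][C@H:4](Br)[CH:1]=[CH2:2])=[O:5]`, and how high is the climb?

One new bond, C9-C4, forms, and one old bond, O5-C2, breaks. Four other bonds answer to these two: C6-O5 rises to a double bond, C2-C1 rises to a double bond, C9-C6 drops to a single bond, and C1-C4 drops to a single bond.

Now walk along the reactant. C6 carries the dimethylamino nitrogen, O5 and a double bond to the methylene carbon C9. O5 leads on to the methylene carbon C2, C2 is joined to C1, and C1 carries a double bond to C4. The bromine on C4 and the carbon C2 are drawn trans across that double bond. So the chain C9, C6, O5, C2, C1, C4 runs six atoms long, with a double bond at each end and O5-C2 in the middle. The two ends of this chain, C9 and C4, are the atoms that meet. With arrows on the drawing, the pair of O5-C2 goes into C2-C1, the double-bond pair of C1-C4 goes into C9-C4, and the double-bond pair of C9-C6 goes into C6-O5. This is the skeleton of a Claisen rearrangement. At the saddle point those six reacting atoms form a ring, and its shape is a chair. The reactant and the product as drawn are both open chains.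

Read the product from the same atoms. C6 carries O5 as a carbonyl oxygen and keeps the nitrogen, which makes the dimethylamide group. C9 is a methylene carbon between C6 and C4. C4 keeps its bromine and is a stereocentre, bonded to hydrogen, bromine, C9 and C1. C1 and C2 are the double bond of a terminal vinyl group. Nothing leaves and nothing joins, so reactant and product are isomers. That leaves the height of the climb.

Each number in a solvent rests on single points at the gas-phase geometries, in electronic energy at B3LYP-D3(BJ)/def2-SVP, and is set against the gas phase; the barrier is counted from the minimum at the reactant end of the path; up to 0.5 kcal/mol counts as about the same. The calculation gives this step a barrier of 19.4 kcal/mol in the gas phase. None of the four media moves the barrier by more than 0.5 kcal/mol: acetonitrile down 0.2 in the conductor-like model and down 0.1 in SMD, toluene down 0.1 and down 0.2: all four count as about the same as in the gas phase. Charges are IAO charges. The labelled atoms are C9, C6, O5, C2, C1 and C4 as drawn, and at them C9-C4 forms, O5-C2 breaks, C6-O5 and C2-C1 each rise to a double bond, and C9-C6 and C1-C4 each drop to a single bond. Signs aside, the labelled atoms bear 0.14 e more charge at the transition state than at the reactant end of the path. In every 100 of the 2,962 steps computed alike whose labelled atoms bear over 0.10 e more charge, signs aside, at the transition state, acetonitrile in the conductor-like model lowers the barrier in 71, raises it in 9 and leaves it about the same in 20: this step belongs to the 20 with about the same barrier; in SMD acetonitrile leaves this step's barrier about the same.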